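Let us put on the board what the forecaster could see, and what was hidden. Visible were the drawn structures, the list of changing bonds, and the question. Hidden was every number of the calculation.

The reactant is `[H]/N=[CH:5]\[O:8][CH2:7]N=C`. O8 bridges C5 and C7, and H7 sits on C7. On the product side we have two molecules, `C=N[CH:7]=[O:8]` and `N=[CH2:5]`. Reading the drawings side by side: C7-H7 breaks, C5-H7 forms, and C5-O8 breaks. The reacting atoms H7, C5, O8 and C7 make a ring of four atoms at the saddle point.

Now the reasoning. The forecaster pictured a hydride-like hydrogen handed over between two carbons joined by the oxygen bridge. It reasoned that the nitrogen next to C7 could feed electron density toward that carbon as the hydrogen leaves, and that this should ease the loss. It thought the imine nitrogen on C5 should make C5 ready to accept the hydrogen. The forecaster argued that the oxygen would never carry a naked charge, since one of its bonds should weaken as the other strengthens. Against these helps, the forecaster judged a ring of four atoms to be a geometrically costly frame for a hydrogen shift, and it expected the barrier to be raised by that. The forecaster assumed the bonds traded to be of about equal worth, so the transition state should sit near the middle. From that it guessed both bonds to H7 stretched, with the breaking one expected somewhat shorter than the forming one.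

The saddle point and the energies are the RGD1 data set's: electronic energies at B3LYP-D3/TZVP in the gas phase, each side as the set optimised it, each molecule on its own. The set assigned the saddle point to this reaction with a trained classifier and reports no path followed from it at a DFT level. Bond orders (Wiberg, IAO basis) and IAO charges are ours, at B3LYP-D3(BJ)/def2-SVP on the set's geometries.

We begin with the geometry around H7. The calculation gives a C5-H7 distance of 1.41 Å at the transition state and a C7-H7 distance of 1.39 Å. Beside them the oxygen bridge shows a C5-O8 distance of 1.87 Å. In bond orders we find C5-H7 with a bond order of 0.39, C7-H7 with a bond order of 0.43 and C5-O8 with a bond order of 0.40. The fourth side of the ring is C7-O8 with a bond order of 1.21. On how far the ring has changed as a whole: the three forming and breaking bonds have made 53% of their change in bond order on average.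

What charge does the hydrogen carry? The calculation gives H7 with a charge of 0.02 e, next to O8 with a charge of -0.52 e.

Now the energies. The calculation gives a 76.9 kcal/mol barrier above the reactant. Between the two sides it gives a reaction energy that comes to 13.1 kcal/mol. For the way back that leaves a 63.8 kcal/mol reverse barrier above the separate products. At this level, the separate products lie further uphill than the forecaster's assumption of an about equal trade of bonds would put them.

We go through the items one at a time. On the forming bond: the blind forecast of 1.45 Å for C5-H7 at the transition state was 0.04 Å too long, which counts as a hit. On the breaking bond to hydrogen: the forecast of 1.30 Å for C7-H7 was 0.09 Å too short, which counts as a hit. On the place of the saddle point: the blind forecast that the transition state would be central holds: this is a central transition state. On the height: the blind forecast of 42.0 kcal/mol for the barrier was 34.9 kcal/mol too low.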